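Two bonds have to be made in `C[C:6]#[N+:3][O-:2].C1CC[C:8](=[S:9])CC1>>C[C:6]1=[N:3][O:2][C:8]2(CCCCC2)[S:9]1`: C6-S9 and O2-C8. Does any bond have to break outright? None does: as drawn, every atom stays joined to the neighbours it came with, and what happens to the existing links is a change of order. Two of those changes you can read straight off the drawing: C6-N3 drops to a double bond, and S9-C8 drops to a single bond. The partners meet end to end, C6 and O2 of the one with S9 and C8 of the other. The step drawn here, read from left to right, is a 1,3-dipolar cycloaddition of a nitrile oxide to a thiocarbonyl group.

Now take the molecules one at a time. On the left stands `C[C:6]#[N+:3][O-:2]`, acetonitrile oxide. Read it from the carbon end: a methyl group on C6, a triple bond from C6 to N3, then a single bond from N3 to O2. N3 carries the formal positive charge and O2 the formal negative charge. What does each of these atoms bear? C6 has the methyl group as its only substituent, N3 has nothing beyond C6 and O2, and O2 is bonded to N3 alone.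

The other partner is `C1CC[C:8](=[S:9])CC1`, cyclohexanethione. Here the reacting pair is the thiocarbonyl group. S9 is bonded to C8 alone. C8 is a member of a six-membered ring of carbon atoms, and its two other neighbours are ring methylene groups. So C8 carries no hydrogen, and neither does C6.

What do you get at the right-hand end? The product is `C[C:6]1=[N:3][O:2][C:8]2(CCCCC2)[S:9]1`. Follow the new ring round: C6, N3, O2, C8, S9, and back to C6, which makes five atoms. The formal charges are gone. C6 keeps its methyl group and is now double-bonded to N3. C8 now has four single bonds, two within the new ring and two within the six-membered ring, so it is the one atom those two rings share.

Between the two ends lies the saddle point, and there the reacting atoms C6, N3, O2, C8 and S9 form a ring of five atoms.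

Counted from the complex of the two partners, the energies are electronic, at B3LYP-D3(BJ)/def2-SVP in the gas phase; how far a bond has come is measured by the share made of its change in Wiberg bond order from end to end of the path. 9.3 kcal/mol up to the saddle point, -32.6 kcal/mol from end to end of the path. At the saddle point C6-S9 measures 2.49 Å (bond order 0.25) and O2-C8 measures 2.28 Å (bond order 0.22). At the saddle point the two forming bonds have come 24% of their way on the mean; its class, 64 steps computed alike, has a median of 23%, with eight of ten from 18% to 24%: this step lies at the upper edge of that span, within a point of its end. These steps split at their median reaction energy, -35.4 kcal/mol: the more downhill half has its saddle points at a median of 20%, the other half at 24%: in this class the bonds have come less far at the saddle points of the more downhill steps; this step is of the less downhill half. Three classes, computed alike and ordered by their median reaction energies, each with that median and, behind it, the median of how far the bonds have come at its saddle points: this step's class, 64 steps: -35.4 kcal/mol, 23%; a 1,3-dipolar cycloaddition of a nitrone to a nitrile, 57 steps: -16.6 kcal/mol, 40%; a [2+2] cycloreversion of a beta-lactam to an alkene and an isocyanate, 36 steps: +13.8 kcal/mol, 66%. A next step of this step's class has 5 points to allow for around the class's median: eight of ten or more of its steps keep within that; less far the more downhill that next step is. For steps of this kind the more reliable ωB97M-V/def2-TZVP puts the reaction energy about 10 kcal/mol lower than B3LYP-D3(BJ)/def2-SVP does, which would make it about -43 kcal/mol for this step. At ωB97M-V/def2-TZVP the median reaction energy for this step's class would be about -45 kcal/mol in place of -35.4 kcal/mol.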